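`[CH:7]#[N+:1][NH-:4].CC(C)[C:9]1=[CH:8]CCC1`

Let us put on the board what has to change. Two bonds must form, C7-C9 and N4-C8. The drawing shows none that breaks outright. C9-C8 drops to a single bond. C7-N1 is drawn triple on the left and double on the right.

Here is the step as drawn: `[CH:7]#[N+:1][NH-:4].CC(C)[C:9]1=[CH:8]CCC1>>CC(C)[C@@:9]12CCC[C@@H:8]1[NH:4][N:1]=[CH:7]2`. As drawn, from left to right, this step is a 1,3-dipolar cycloaddition of a nitrile imine to an alkene.

Let us read the two sides with care. In the partner `[CH:7]#[N+:1][NH-:4]` we have a chain of three heavy atoms, C7, N1 and N4. C7 carries one hydrogen and is joined to N1 by the triple bond. N1 bears a positive formal charge, and N4, which carries one hydrogen, bears a negative one. The other partner, `CC(C)[C:9]1=[CH:8]CCC1`, is a ring of five carbons with the double bond C9-C8 inside it. C9 carries the isopropyl group, and C8 carries one hydrogen. On the right, C7 is bonded to C9 and N4 to C8, so a new ring of five atoms closes: C7, N1, N4, C8, C9. It shares C9-C8 with the old carbon ring. C9 now has four carbon neighbours, and C8 keeps its hydrogen. The hydrogen on N4 stays there too, and C7 keeps its own.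

What we want from the path is a place, a height and a measure of progress, and we take them one at a time as we walk. Two conventions go on the board at this stage. By bond order is meant the Wiberg bond order in the IAO basis. What follows is electronic energy at B3LYP-D3(BJ)/def2-SVP in the gas phase, with each barrier counted from the complex of the two partners, wherever nothing else is named.

Now we walk from the reactant end. Our eyes stay on the pair C7 and C9 and on the pair N4 and C8, the atoms that must end up bonded. 25% of the way along the stretch of the path in which the bonds change, the electronic energy at B3LYP-D3(BJ)/def2-SVP in the gas phase lies 12.5 kcal/mol above the complex of the two partners; C7-C9 measures 2.32 Å (bond order 0.22), N4-C8 measures 2.50 Å (0.17).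

Where along this stretch does the transition state lie? 28% of the stretch of the path in which the bonds change lies before the transition state. How high is it? The climb to the saddle point comes out as a barrier of 12.7 kcal/mol at B3LYP-D3(BJ)/def2-SVP in the gas phase, in electronic energy, above the complex of the two partners. Beside it we place a barrier of 13.7 kcal/mol at ωB97M-V/def2-TZVP//B3LYP-D3(BJ)/def2-SVP in the gas phase, in electronic energy, above the complex of the two partners.

How far have the bond changes come at the transition state? Judged by how far the bond changes have come at the transition state, 24% on average (under 40% early, over 60% late), the transition state is early; the per cent of the stretch says where it lies on the way, which is another measure. The path has a single stage.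

We walk on, and again we look at C7 and C9, and at N4 and C8. 99% of the way along the stretch of the path in which the bonds change, the electronic energy at B3LYP-D3(BJ)/def2-SVP in the gas phase lies 42.9 kcal/mol below the complex of the two partners; C7-C9 measures 1.56 Å (bond order 0.96), N4-C8 measures 1.68 Å (0.89). At 99% of that stretch the path is not yet at its end: the energy there lies 11.9 kcal/mol above the minimum at the product end of the path. For the step we have a reaction energy of -54.8 kcal/mol at B3LYP-D3(BJ)/def2-SVP in the gas phase, in electronic energy, between the minima at the two ends of the path.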